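Student: When someone quotes "the barrier" for the addition of nitroethene to dimethylfuran, which number do they mean?

Start with the drawings. In `C[c:3]1o[c:9](C)[cH:2][cH:5]1` the two ring carbons next to the oxygen, C3 and C9, each carry a methyl group, while C5 and C2 carry only hydrogen. In `O=[N+]([O-])[CH:1]=[CH2:4]` the nitro group sits on C1, and C4 is a plain methylene end. The product is `C[C@:3]12O[C@:9](C)([CH:2]=[CH:5]1)[C@@H:1]([N+](=O)[O-])[CH2:4]2`. C3-C4 forms and C9-C1 forms, C5-C2 rises to a double bond, and C4-C1 drops to a single bond. The reacting atoms make a ring of six at the transition state, and the path treated is the exo one.

From the structures alone, the forecaster reasoned that the methyl groups push electron density into the furan and that the nitro group pulls density out of the alkene. It reasoned that this pairing should ease the climb, but it expected the methyl groups on the bonding carbons to add some cost. For the reaction energy, the forecaster argued that trading two pi bonds for two sigma bonds should pay, and it thought that the loss of the furan's stabilisation would eat into the gain.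

Now a convention is needed: barriers are counted from the separated molecules; unless something else is named they are given in electronic energy, in the gas phase, at ωB97M-V/def2-TZVP//B3LYP-D3(BJ)/def2-SVP. With that fixed, the saddle point stands at a barrier of 14.2 kcal/mol in electronic energy above the separated molecules at ωB97M-V/def2-TZVP//B3LYP-D3(BJ)/def2-SVP in the gas phase. On that height: the blind forecast of 16.0 kcal/mol for the barrier in electronic energy above the separated molecules at ωB97M-V/def2-TZVP//B3LYP-D3(BJ)/def2-SVP in the gas phase lies 1.8 kcal/mol over the calculated value and counts as a hit. The far side of the step lies at a reaction energy in electronic energy between the separate, relaxed molecules of the two sides at ωB97M-V/def2-TZVP//B3LYP-D3(BJ)/def2-SVP in the gas phase that comes to -18.0 kcal/mol. The blind forecast of -14.0 kcal/mol for the reaction energy in electronic energy between the separate, relaxed molecules of the two sides at ωB97M-V/def2-TZVP//B3LYP-D3(BJ)/def2-SVP in the gas phase lies 4.0 kcal/mol over the calculated value.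

Keep the same saddle point and change the kind of energy. Going from electronic energy to electronic energy with zero-point energy at B3LYP-D3(BJ)/def2-SVP in the gas phase raises the barrier, counted from the separated molecules, by 1.6 kcal/mol. The next kind is enthalpy: going from electronic energy to enthalpy at B3LYP-D3(BJ)/def2-SVP in the gas phase moves the barrier, counted from the separated molecules, by 0.7 kcal/mol, which counts as about the same. Then comes the free energy, where the calculation finds a barrier of 29.1 kcal/mol in free energy (harmonic, 1 atm) above the separated molecules at ωB97M-V/def2-TZVP//B3LYP-D3(BJ)/def2-SVP in the gas phase. Treating the low modes differently gives a barrier of 29.4 kcal/mol in free energy (low modes after Grimme, 1 atm) above the separated molecules at ωB97M-V/def2-TZVP//B3LYP-D3(BJ)/def2-SVP in the gas phase.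

One choice remains within the free energy. The standard state says at which concentration or pressure each species is counted, and for dissolved species the usual choice is one mole per litre in place of one atmosphere of gas. In that standard state the same saddle point has a barrier of 27.2 kcal/mol in free energy (harmonic, 1 M) above the separated molecules at ωB97M-V/def2-TZVP//B3LYP-D3(BJ)/def2-SVP in the gas phase.

Finally, keep the geometries and change the level of theory: with the saddle point and the minima on both sides kept as optimised at B3LYP-D3(BJ)/def2-SVP, the barrier in electronic energy above the separated molecules in the gas phase comes to 8.9 kcal/mol at B3LYP-D3(BJ)/def2-SVP, 8.2 kcal/mol at B3LYP-D3(BJ)/6-31G(d), 10.2 kcal/mol at M06-2X/6-31G(d), 15.6 kcal/mol at ωB97X-D/def2-TZVP and 14.2 kcal/mol at ωB97M-V/def2-TZVP. Against the geometry's own level, in electronic energy in the gas phase, the change from B3LYP-D3(BJ)/def2-SVP to ωB97X-D/def2-TZVP//B3LYP-D3(BJ)/def2-SVP raises the barrier, counted from the separated molecules, by 6.8 kcal/mol.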